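Amino groups sit on all three chain carbons of this reaction, `N/[CH:6]=[C:1](/N)[C@H:4](N)[C:7](=O)O>>N[C@@H:6]([C:7](=O)O)/[C:1](N)=[CH:4]\N`, and a carboxylic acid sits on one of them. A class means here the same pattern of bonds that form, break or change their order, between the same elements; its members are steps of two public data sets, computed anew. The reactant is an amino acid. Its stereocentre, C4, carries a hydrogen, an amino group, the acid carbon C7 and the neighbouring alkene carbon C1. C1 carries an amino group of its own and no hydrogen, and it is double-bonded to C6, which carries one hydrogen and the third amino group. The amino groups on C6 and C1 stand trans across that double bond. So C6, C1 and C4 make a three-carbon chain with a nitrogen on every member, and C7 is attached at one end of it. The amino groups, the hydrogens and both oxygens of the acid stay on the carbons that carry them. Only bonds between carbons change. The step shifts the acid from one end of the chain to the other. C7-C6 forms. C4-C7 breaks. C4-C1 rises to a double bond, and C1-C6 drops to a single bond. At the saddle point the reacting atoms C4, C1, C6 and C7 form a ring of four atoms. The product has C6 as its new stereocentre, bearing a hydrogen, an amino group, C7 and C1, and C4 is now an alkene carbon with one hydrogen and an amino group trans to the one on C1. Read without the labels, the two drawn structures have the same connectivity and opposite configuration at the stereocentre. On geometries from B3LYP-D3(BJ)/def2-SVP throughout: electronic energies in the gas phase, with barriers from the minimum at the reactant end of the path. This step's barrier reads 58.1 kcal/mol at B3LYP/def2-SVP and 58.3 kcal/mol at B3LYP-D3(BJ)/def2-SVP, a move by +0.2 kcal/mol. The 808 steps of its class computed alike show -0.4 kcal/mol in the median for that change, eight of ten between -1.4 kcal/mol and +0.4 kcal/mol: this step lies inside that span. The class's median move, -0.4 kcal/mol, is small: what counts on a next step of this class computed alike is the allowance: the barrier at B3LYP/def2-SVP with the median added came within 1.0 kcal/mol of the barrier at B3LYP-D3(BJ)/def2-SVP in eight of ten or more of these steps. On this step itself 58.1 kcal/mol with the median added gives 57.7 kcal/mol, 0.6 kcal/mol from the 58.3 kcal/mol at B3LYP-D3(BJ)/def2-SVP: within that allowance; taken as it is, the barrier at B3LYP/def2-SVP misses that at B3LYP-D3(BJ)/def2-SVP by 0.2 kcal/mol; this step is itself among the 808 steps counted.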